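When I get a scheme like this, I start with what hangs on the reacting atoms. The pentafluorophenyl case is drawn as `Fc1c(F)c(F)c([C:2]#[N+:9][CH2-:8])c(F)c1F.[CH2:4]=[O:1]>>Fc1c(F)c(F)c([C:2]2=[N:9][CH2:8][O:1][CH2:4]2)c(F)c1F`, and all five members share the partner `[CH2:4]=[O:1]`. On the one side, C8 is a methylene end with a formal negative charge, N9 carries the formal positive charge, and C2 is triple-bonded to N9 and holds the aromatic ring. On the other side, C4 carries two hydrogens and is double-bonded to O1. Two bonds form, C2-C4 and C8-O1, and C4-O1 drops to a single bond. The product has a five-membered ring holding one nitrogen and one oxygen.

The only thing that varies is the ring on C2. In `[CH2-:8][N+:9]#[C:2]c1ccc(Br)cc1`, `[CH2-:8][N+:9]#[C:2]c1ccc(C(C)=O)cc1` and `[CH2-:8][N+:9]#[C:2]c1ccc(C#N)cc1` a single group, bromine, acetyl or cyano, stands on the ring carbon opposite the one bonded to C2. In `[CH2-:8][N+:9]#[C:2]c1ccccc1F` a fluorine stands on a ring carbon right beside the one bonded to C2. The pentafluorophenyl partner `[CH2-][N+]#Cc1c(F)c(F)c(F)c(F)c1F` has fluorine on both of those neighbouring carbons and on the other three as well. That gives two sets: fluorine beside the attachment point, or one group across the ring from it.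

How high is the barrier for each member, and does the fluorine set stand apart? For the energies, here the level is ωB97M-V/def2-TZVP//B3LYP-D3(BJ)/def2-SVP in the gas phase, energies are told in electronic energy and a barrier is measured from the separated molecules, save where something else is named. Set side by side, in rising order of the barrier in electronic energy above the separated molecules at ωB97M-V/def2-TZVP//B3LYP-D3(BJ)/def2-SVP in the gas phase: the 2-fluorophenyl member, -3.3 kcal/mol, and the pentafluorophenyl member, -3.1 kcal/mol, and the 4-acetylphenyl member, -2.8 kcal/mol, and the 4-bromophenyl member, -2.7 kcal/mol, and the 4-cyanophenyl member, -2.4 kcal/mol, about the same. The five span a range of 0.9 kcal/mol between the lowest and the highest value of the barrier in electronic energy above the separated molecules at ωB97M-V/def2-TZVP//B3LYP-D3(BJ)/def2-SVP in the gas phase in the series.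

Which other quantity moves from member to member along with that barrier? Start with the whole reaction. Going on to the finished ring, in rising order of the reaction energy in electronic energy between the separate, relaxed molecules of the two sides at ωB97M-V/def2-TZVP//B3LYP-D3(BJ)/def2-SVP in the gas phase: the 2-fluorophenyl member, -68.0 kcal/mol, and the 4-acetylphenyl member, -68.0 kcal/mol, and the 4-cyanophenyl member, -67.9 kcal/mol, and the 4-bromophenyl member, -67.6 kcal/mol, about the same; the pentafluorophenyl member, -65.0 kcal/mol.

Now the saddle point itself: how far apart are the atoms that have to join? At the oxygen end, in rising order of the length of C8-O1 at the transition state: the pentafluorophenyl member, 2.41 Å; the 4-cyanophenyl member, 2.48 Å, and the 2-fluorophenyl member, 2.50 Å, and the 4-acetylphenyl member, 2.51 Å, and the 4-bromophenyl member, 2.51 Å, about the same. At the carbon end, the optimised structures have C2-C4 at 2.13 Å at the transition state of the pentafluorophenyl member, C2-C4 at 2.13 Å at the transition state of the 2-fluorophenyl member and C2-C4 at 2.16 Å at the transition state of the 4-cyanophenyl member.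

How much bonding has built up by that point? The charges are IAO charges and the bond orders are of Wiberg's kind, in the IAO basis, at B3LYP-D3(BJ)/def2-SVP. C2-C4 has covered 30% of the way to its product bond order at the transition state of the pentafluorophenyl member, and C8-O1 has covered 15% of the way to its product bond order. For comparison, C2-C4 has covered 28% of the way to its product bond order at the transition state of the 4-bromophenyl member, and C8-O1 has covered 12% of the way to its product bond order. Across the series, the transition state is early in all five members.

Then comes the methylene end, C8, the atom drawn with the formal negative charge. There, in rising order of the charge on C8 at the transition state: the 2-fluorophenyl member, -0.15 e, and the 4-acetylphenyl member, -0.15 e, and the 4-bromophenyl member, -0.15 e, and the 4-cyanophenyl member, -0.15 e, about the same; the pentafluorophenyl member, -0.12 e.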